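`Fc1cc(F)cc([CH2:6][OH:7])c1.C1CC1[N:2]=[CH2:8]`

Four bonds have to change here: H6-C8 and H7-N2 form, while H6-C6 and O7-H7 break. The reaction as drawn is `Fc1cc(F)cc([CH2:6][OH:7])c1.C1CC1[N:2]=[CH2:8]>>Fc1cc(F)cc([CH:6]=[O:7])c1.C1CC1[NH:2][CH3:8]`. As drawn, from left to right, this step is an uncatalysed transfer of two hydrogens from an alcohol to an imine.

On the left stands the alcohol `[OH:7][CH2:6]c1cc(F)cc(F)c1`, a phenyl ring with two fluorine atoms and a side chain. In that side chain, C6 carries H6 and a second hydrogen, and O7 carries H7. Beside it stands the imine `[CH2:8]=[N:2]C1CC1`, with a double bond between N2 and C8 and a cyclopropyl group on N2. The drawing sends H7 from O7 to N2 and H6 from C6 to C8. C6-O7 rises to a double bond, and C8-N2 drops to a single bond. The right side shows the aldehyde `[O:7]=[CH:6]c1cc(F)cc(F)c1` and the amine `[CH3:8][NH:2]C1CC1`, in which C8 now belongs to a methyl group and N2 carries the former H7. The fluorinated ring and the cyclopropyl group stand on both sides of the arrow as they were drawn.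

The drawing leaves open where the transition state lies, how high it stands and how far the bonds have come there. Throughout, energies are given in electronic energy at B3LYP-D3(BJ)/def2-SVP in the gas phase and a barrier is counted from the complex of the two partners, unless something else is named. Also, by bond order is meant the Wiberg bond order in the IAO basis.

The atoms to watch are H6, between C6 and C8, and H7, between O7 and N2. 2% into the stretch of the path in which the bonds change, the electronic energy at B3LYP-D3(BJ)/def2-SVP in the gas phase stands at 15.9 kcal/mol above the complex of the two partners; H6-C8 is 1.85 Å long (bond order 0.07), H7-N2 is 1.61 Å long (0.15), H6-C6 is 1.11 Å long (0.86), O7-H7 is 0.99 Å long (0.72).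

Where does the transition state lie? The transition state is reached at 41% of the stretch of the path in which the bonds change.

How do H6 and H7 stand at that saddle point? 41% into the stretch of the path in which the bonds change, the electronic energy at B3LYP-D3(BJ)/def2-SVP in the gas phase stands at 32.1 kcal/mol above the complex of the two partners; H6-C8 is 1.49 Å long (bond order 0.36), H7-N2 is 1.17 Å long (0.57), H6-C6 is 1.29 Å long (0.56), O7-H7 is 1.32 Å long (0.32).

How high is the saddle point? The calculation arrives at a barrier that comes to 32.1 kcal/mol above the complex of the two partners, in electronic energy at B3LYP-D3(BJ)/def2-SVP in the gas phase. Beside it stands a barrier that comes to 38.2 kcal/mol above the complex of the two partners, in electronic energy at ωB97M-V/def2-TZVP//B3LYP-D3(BJ)/def2-SVP in the gas phase.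

How far have H6-C8, H7-N2, H6-C6 and O7-H7 come at the transition state? Early or late is judged here by the bond orders: on average the four forming and breaking bonds have come 49% of their way at the transition state (early under 40%, late over 60%), which makes it central; the place on the way, in per cent of the stretch, is a second measure.

The atoms to look at next are C8 and N2, which receive H6 and H7, and C6 and O7, which give them up. 100% into the stretch of the path in which the bonds change, the electronic energy at B3LYP-D3(BJ)/def2-SVP in the gas phase stands at 8.0 kcal/mol above the complex of the two partners; H6-C8 is 1.12 Å long (bond order 0.89), H7-N2 is 1.02 Å long (0.85), H6-C6 is 2.01 Å long (0.05), O7-H7 is 1.80 Å long (0.05). The path goes on beyond the point at 100% of that stretch: the energy there is still 10.5 kcal/mol above the minimum at the product end of the path. The calculation finds a reaction energy that comes to -2.5 kcal/mol between the minima at the two ends of the path, in electronic energy at B3LYP-D3(BJ)/def2-SVP in the gas phase.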